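"Which number do I quote as the barrier of this step?"

Start with the drawing, before any energy: `C/[N+:6]([CH2-:1])=[CH:2]/[C:10](C)=[O:9].C/[CH:7]=[CH:3]\[N+](=O)[O-]>>C[N:6]1[CH2:1][C@@H:3]([N+](=O)[O-])[C@@H:7](C)[C@H:2]1[C:10](C)=[O:9]`. On the left, C1 is a methylene end bonded to N6, and N6 carries a methyl group. C2 bears the carbonyl group of C10 and O9, and C10 also holds a methyl group. In the other partner, C3 bears the nitro group and C7 a methyl group. Two bonds form, C2-C7 and C1-C3, and C7-C3 and C2-N6 each drop to a single bond. The product is a five-membered ring with one nitrogen in it. The step drawn here, read from left to right, is a 1,3-dipolar cycloaddition of an azomethine ylide to an alkene. The transition state in the calculation is exo, with the carbonyl group of C10 and O9 s-cis to the reacting C2-N6 double bond.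

That leaves the open questions. How high does the saddle point stand? Does that height stay the same from one kind of energy to the next? And from which zero is it counted?

Unless something else is named, barriers are counted from the separated molecules and given in electronic energy, in the gas phase, at ωB97M-V/def2-TZVP//B3LYP-D3(BJ)/def2-SVP. Take the plain answer first: the step has a 2.1 kcal/mol barrier above the separated molecules, in electronic energy at ωB97M-V/def2-TZVP//B3LYP-D3(BJ)/def2-SVP in the gas phase.

Now walk through the kinds of energy, one at a time, with the same saddle point and the same zero. With zero-point energy the step has a 3.9 kcal/mol barrier above the separated molecules, in electronic energy with zero-point energy at ωB97M-V/def2-TZVP//B3LYP-D3(BJ)/def2-SVP in the gas phase. The enthalpy of activation is the enthalpy of the transition state minus the enthalpy of the starting point. In enthalpy the climb comes out as a 3.2 kcal/mol barrier above the separated molecules, in enthalpy at ωB97M-V/def2-TZVP//B3LYP-D3(BJ)/def2-SVP in the gas phase. Harmonic free energy brings a 17.9 kcal/mol barrier above the separated molecules, in free energy (harmonic, 1 atm) at ωB97M-V/def2-TZVP//B3LYP-D3(BJ)/def2-SVP in the gas phase. With the low modes treated after Grimme, the step has an 18.0 kcal/mol barrier above the separated molecules, in free energy (low modes after Grimme, 1 atm) at ωB97M-V/def2-TZVP//B3LYP-D3(BJ)/def2-SVP in the gas phase. A change of standard state comes next. The harmonic treatment then shows a 16.0 kcal/mol barrier above the separated molecules, in free energy (harmonic, 1 M) at ωB97M-V/def2-TZVP//B3LYP-D3(BJ)/def2-SVP in the gas phase. The treatment after Grimme shows a 16.1 kcal/mol barrier above the separated molecules, in free energy (low modes after Grimme, 1 M) at ωB97M-V/def2-TZVP//B3LYP-D3(BJ)/def2-SVP in the gas phase.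

Now the zero itself. Two partners offer two starting points: the separated molecules and the complex that they form. From the complex, the electronic energy shows a 12.2 kcal/mol barrier above the complex of the two partners, in electronic energy at ωB97M-V/def2-TZVP//B3LYP-D3(BJ)/def2-SVP in the gas phase. For the free energy with low modes after Grimme, the same complex brings a 14.1 kcal/mol barrier above the complex of the two partners, in free energy (low modes after Grimme, 1 atm) at ωB97M-V/def2-TZVP//B3LYP-D3(BJ)/def2-SVP in the gas phase. How far apart do the two zeros lie? Counted from the complex of the two partners the barrier in electronic energy at B3LYP-D3(BJ)/def2-SVP in the gas phase is 14.1 kcal/mol higher than counted from the separated molecules. One caution: in a basis of this size each partner borrows the other's basis functions once the two are close, which lowers the complex and the transition state by a few kcal/mol against the separated molecules (basis-set superposition).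

Where does the step lead? The step has a -31.2 kcal/mol reaction energy between the minima at the two ends of the path, in electronic energy at B3LYP-D3(BJ)/def2-SVP in the gas phase. The path shows a -41.5 kcal/mol reaction energy between the minima at the two ends of the path, in electronic energy at ωB97M-V/def2-TZVP//B3LYP-D3(BJ)/def2-SVP in the gas phase.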